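The forecaster could see the drawn structures, the bonds that change, the level and the medium. It could see no number of the calculation: no energy, no length, no bond order. The step as drawn is `CC/[N:6]=[C:5](\C)[O:2][C:9](=O)C(OC)OC>>CC[N:6]([C:5](C)=[O:2])[C:9](=O)C(OC)OC`. As drawn, from left to right, this step is a Mumm rearrangement.

What can be read off the drawing? N6 and O2 both stand on C5, and O2 carries the acyl group whose carbonyl carbon is C9. The dimethoxymethyl group stands on C9, the ethyl group on N6 and a methyl group on C5. N6-C9 forms and O2-C9 breaks. C5-O2 rises to a double bond, while C5-N6 drops to a single bond.

How high should the barrier be? The forecaster reasoned that N6 must attack C9 while O2 leaves, and that N6, C5, O2 and C9 must pass through a small ring. It expected the ring and the reorganising of two bonds at once to make the step costly. The forecaster thought the dimethoxymethyl group should make C9 a better electrophile and keep the barrier down somewhat.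

What should the transition state look like? The forecaster judged that a moderately downhill step and a symmetric-looking shift should give a roughly central transition state. It expected N6-C9 to be slightly longer than O2-C9 there. It expected both bonds to be well stretched and confined by the small ring.

Now the calculation: how high is the climb? What follows is electronic energy at PBE0-D3(BJ)/def2-TZVP on geometries from B3LYP-D3(BJ)/def2-SVP in the gas phase, with each barrier counted from the reactant at its lowest located minimum, wherever nothing else is named. One set of structures, the saddle point and the minima on both sides as optimised at B3LYP-D3(BJ)/def2-SVP, gives a barrier in electronic energy above the reactant at its lowest located minimum in the gas phase of 14.0 kcal/mol at B3LYP-D3(BJ)/def2-SVP, 15.6 kcal/mol at B3LYP-D3(BJ)/def2-TZVP, 15.2 kcal/mol at ωB97X-D/def2-SVP, 16.5 kcal/mol at ωB97X-D/def2-TZVP and 14.7 kcal/mol at PBE0-D3(BJ)/def2-TZVP. The blind forecast of 27.0 kcal/mol for the barrier in electronic energy above the reactant at its lowest located minimum at PBE0-D3(BJ)/def2-TZVP//B3LYP-D3(BJ)/def2-SVP in the gas phase came out 12.3 kcal/mol too high.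

What lies past the saddle point? Next comes a reaction energy of -19.5 kcal/mol in electronic energy between the reactant and the product, each at its lowest located minimum at PBE0-D3(BJ)/def2-TZVP//B3LYP-D3(BJ)/def2-SVP in the gas phase.

Does a continuum medium move the barrier? At B3LYP-D3(BJ)/def2-SVP, in electronic energy, the SMD (solvation model based on density) continuum model of acetonitrile in place of the gas phase moves the barrier, counted from the reactant at its lowest located minimum, by 0.3 kcal/mol: the two values count as about the same. At B3LYP-D3(BJ)/def2-SVP, in electronic energy, the SMD (solvation model based on density) continuum model of toluene in place of the gas phase moves the barrier, counted from the reactant at its lowest located minimum, by 0.8 kcal/mol: the two values count as about the same.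

What motion crosses the saddle point? The optimised structure has a single imaginary frequency of 305i cm-1. Of the stretching of the two forming and breaking bonds in the imaginary mode, N6-C9 makes up 48%, and of the stretching of the two forming and breaking bonds in the imaginary mode, O2-C9 makes up 52%.

How long is the forming bond? The path ends with N6-C9 at 1.42 Å at the product end of the path, and the saddle point has N6-C9 at 1.89 Å at the transition state. The forecast of 1.95 Å for N6-C9 came out 0.06 Å too long, which counts as a hit.

And the breaking bond? The path starts with O2-C9 at 1.38 Å at the reactant end of the path, and the saddle point has O2-C9 at 1.68 Å at the transition state. The forecast of 1.85 Å for O2-C9 came out 0.17 Å too long.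

What do the bond orders and charges say at that point? The charges are IAO charges and the bond orders are of Wiberg's kind, in the IAO basis, at B3LYP-D3(BJ)/def2-SVP. The saddle point carries an N6-C9 bond order of 0.42 at the transition state and an O2-C9 bond order of 0.55. Around C5 the structure has a C5-O2 bond order of 1.24 and a C5-N6 bond order of 1.59. On the oxygen, the path opens with a charge of -0.34 e on O2 at the reactant end of the path and passes through a charge of -0.43 e on O2 at the transition state. On the nitrogen, it opens with a charge of -0.31 e on N6 at the reactant end of the path and passes through a charge of -0.27 e on N6 at the transition state.

How far have the two bonds come? N6-C9 has made 38% of its change in bond order, and O2-C9 has made 44% of its change in bond order. On average the two forming and breaking bonds stand at 41% of their change in bond order. The blind forecast that the transition state would be central holds: the saddle point is central.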